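I start with what is drawn. The first reaction is `CC[N:6]=[N+:8]=[N-:9].C[C:4]#[C:1]c1ccoc1>>CC[n:6]1[n:8][n:9][c:1](-c2ccoc2)[c:4]1C`. Ethyl azide adds to an alkyne that has a methyl group on C4 and a 3-furyl ring on C1. The second reaction is `CC[N:6]=[N+:8]=[N-:9].C[C:4]#[C:1]c1ncco1>>CC[n:6]1[n:8][n:9][c:1](-c2ncco2)[c:4]1C`. The azide is the same and the methyl group is the same. The ring on C1 is now oxazol-2-yl. The 3-furyl ring is joined through a carbon that has no bond to the ring oxygen. The oxazol-2-yl ring is joined through the carbon between its nitrogen and its oxygen. Two bonds must form, N6-C4 and N9-C1, and they close a five-membered ring. The one change sits directly on C1, an atom that gains a bond.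

From these structures alone the forecaster reasoned that the azide would donate into the alkyne. The forecaster pictured the 3-furyl ring as a mild donor that would make C1 less willing to take N9. The forecaster judged the oxazol-2-yl ring to be an acceptor that would lower the acceptor level of the alkyne. The forecaster expected the oxazol-2-yl member to have the lower barrier and guessed the size of the gap too.

Unless something else is named, an energy here is an electronic energy at ωB97M-V/def2-TZVP on geometries from B3LYP-D3(BJ)/def2-SVP in the gas phase and a barrier is counted from the complex of the two partners. On the direction of the effect, the blind forecast that the oxazol-2-yl member would have the lower barrier holds: the barrier in electronic energy above the complex of the two partners at ωB97M-V/def2-TZVP//B3LYP-D3(BJ)/def2-SVP in the gas phase for the oxazol-2-yl member, 24.2 kcal/mol, is lower than that for the 3-furyl member, 26.2 kcal/mol. The blind forecast of 2.0 kcal/mol for the gap by which the oxazol-2-yl member would lie below the other, both barriers taken in electronic energy above the complex of the two partners at ωB97M-V/def2-TZVP//B3LYP-D3(BJ)/def2-SVP in the gas phase, came out exactly right, which counts as a hit. Going from the 3-furyl ring to the oxazol-2-yl ring on C1, the barrier in electronic energy above the complex of the two partners at ωB97M-V/def2-TZVP//B3LYP-D3(BJ)/def2-SVP in the gas phase of the oxazol-2-yl member lies 2.0 kcal/mol below that of the 3-furyl member.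

Now I turn to the transition states. The charges are IAO charges and the bond orders are of Wiberg's kind, in the IAO basis, at B3LYP-D3(BJ)/def2-SVP. The ring sits on C1. The bond I ask about next is N9-C1, and I set N6-C4 beside it. N6-C4 at the transition state of the 3-furyl member, 2.20 Å, and N9-C1, 2.21 Å, are about the same. I take the other ring now: N9-C1 at the transition state of the oxazol-2-yl member, 2.24 Å, is longer than N6-C4, 2.19 Å. How far has each bond come? At the transition state of the 3-furyl member, N9-C1 and N6-C4 are about equally far along, and N6-C4 and N9-C1 are about equally far along at the transition state of the oxazol-2-yl member. And where on the path do these saddle points sit? The transition state is early in both members.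

I look at the ethyl-bearing end of the azide, N6. The two members are about the same in the N6-C4 distance and the charge on N6, all at the transition state. I move to the atoms at the other end. C1 carries the ring that was swapped. The charge on C1 at the transition state of the oxazol-2-yl member, -0.11 e, is more negative than that at the transition state of the 3-furyl member, -0.08 e. I check its partner N9: the charge on N9 at the transition state of the 3-furyl member, -0.17 e, is more negative than that at the transition state of the oxazol-2-yl member, -0.14 e. Where does each step end? The reaction energy in electronic energy between the minima at the two ends of the path at ωB97M-V/def2-TZVP//B3LYP-D3(BJ)/def2-SVP in the gas phase for the 3-furyl member, -69.5 kcal/mol, is higher than that for the oxazol-2-yl member, -73.7 kcal/mol.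

One atom remains, C4, the carbon with the methyl group. The charge on C4 at the transition state of the oxazol-2-yl member, 0.02 e, is more positive than that at the transition state of the 3-furyl member, -0.02 e. Does the charge on C4 at the transition state go along with the barrier in this pair?

In this pair the lower barrier in electronic energy above the complex of the two partners at ωB97M-V/def2-TZVP//B3LYP-D3(BJ)/def2-SVP in the gas phase goes with the more positive charge on C4 at the transition state.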